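`C/[N:3]=[N+:7](\C)[N-:5]c1ccccc1.CO[C:8]#[CH:9]>>CO[C:8]1=[CH:9][N:3](C)[N:7](C)[N:5]1c1ccccc1`

`C/[N:3]=[N+:7](\C)[N-:5]c1ccccc1.FC(F)(F)[C:8]#[CH:9]>>C[N:3]1[N:7](C)[N:5](c2ccccc2)[C:8](C(F)(F)F)=[CH:9]1`

As drawn, from left to right, either reaction is a 1,3-dipolar cycloaddition of an azimine to an alkyne.

One thing differs between the two drawings: the group on C8 of the alkyne, methoxy in the methoxy member and trifluoromethyl in the trifluoromethyl member. Everything else is shared. The azimine is the same molecule in both, an open chain of three nitrogens: N3, N7, N5. N3 carries a methyl group and is double-bonded to N7. N7 carries the other methyl group and the formal positive charge. N5 carries a phenyl ring and the formal negative charge. The alkyne is terminal: C9 has a hydrogen, C8 has the varied group, and a triple bond joins them. In the methoxy member the group is attached to C8 through its oxygen; in the trifluoromethyl member it is attached through its carbon, which holds three fluorines.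

Two bonds form, N3-C9 and N5-C8, and none breaks as drawn. N3-N7 is double in the azimine and single in the product. C9-C8 is triple in the alkyne and double in the product. Note for later: the varied group sits directly on a reacting atom, C8, the one that gains the new bond to N5.

Each product is a neutral five-membered ring of three adjacent nitrogens and two carbons. The nitrogens keep their substituents, C9 keeps its hydrogen, and C8 keeps the methoxy group in one product and the trifluoromethyl group in the other.

For either member a barrier is the height above the separated molecules; at 1.0 kcal/mol or less a gap counts as too close to call; one set of geometries, from B3LYP-D3(BJ)/def2-SVP, serves both levels; every barrier below is an electronic energy in the gas phase.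

At B3LYP-D3(BJ)/def2-SVP one finds a barrier of 7.6 kcal/mol for the methoxy member and of 3.5 kcal/mol for the trifluoromethyl member; the trifluoromethyl member's is the lower by 4.1 kcal/mol.

At B3LYP-D3(BJ)/def2-TZVP, the methoxy member has a barrier of 13.1 kcal/mol and the trifluoromethyl member one of 8.7 kcal/mol; between the two lies a gap of 4.4 kcal/mol, the trifluoromethyl member being the lower.

Going from B3LYP-D3(BJ)/def2-SVP to B3LYP-D3(BJ)/def2-TZVP, the barrier of the methoxy member moves by +5.5 kcal/mol, that of the trifluoromethyl member by +5.2 kcal/mol; with its sign, as the trifluoromethyl member's barrier less the methoxy member's, the gap reads -4.1 kcal/mol and then -4.4 kcal/mol: a move of 0.3 kcal/mol.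

Over 532 counted pairs, made of 359 reactions of this class, the same change of level moves a barrier by 5.1 kcal/mol in the median and a pair's gap by 0.6 kcal/mol, sizes without sign; eight of ten gaps move by 1.4 kcal/mol or less; the order that is called at B3LYP-D3(BJ)/def2-SVP, in 355 pairs, stands at B3LYP-D3(BJ)/def2-TZVP in 311, is turned round in none and is too close to call in 44; this pair is among those counted.

As for a further pair of this class, take the gap at B3LYP-D3(BJ)/def2-SVP as the estimate of the gap at B3LYP-D3(BJ)/def2-TZVP, usually to within 1.4 kcal/mol; a single barrier is another matter: its median move, 5.1 kcal/mol, is at least twice the gap's, 0.6 kcal/mol; how true either level is lies outside these numbers.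

This pair's own move of the gap, 0.3 kcal/mol, lies within the 1.4 kcal/mol that covers eight cases of ten; the trifluoromethyl member has the lower barrier at B3LYP-D3(BJ)/def2-SVP and at B3LYP-D3(BJ)/def2-TZVP alike: the order holds.

How often such an estimate holds was counted on some computed cases of the class; for further cases it may hold less often.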